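Notes to self on the nitrogen loss from `[H]/N=[C:7](C)/[N:9]=[N:8]\[O:1]C`. The bonds that change as drawn: C7-O1 forms, C7-N9 breaks, O1-N8 breaks. The whole thing written out is `[H]/N=[C:7](C)/[N:9]=[N:8]\[O:1]C>>[H]/N=[C:7](\C)[O:1]C.[N:8]#[N:9]`.

Reading the drawing. C7 is the imine carbon; it carries a methyl group, the imine nitrogen and N9. N9 is double-bonded to N8, and N8 holds the methoxy oxygen O1. The chain C7, N9, N8, O1 is what matters, and the reacting atoms form a ring of four atoms at the transition state. The products are the methyl imidate `[H]/N=[C:7](\C)[O:1]C` and dinitrogen `[N:8]#[N:9]`. The methoxy group ends up on C7, at the place where N9 was attached.

Questions for the walk along the path. Where does the transition state lie in the stretch in which the bonds change? How high is it? Do the two breaking bonds and the new bond change all at once, or one after another? And is there any stop on the way?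

Conventions, so I do not have to look them up again: charges are IAO charges and bond orders are Wiberg bond orders in the IAO basis. For the energies, barriers are counted from the minimum at the reactant end of the path; unless something else is named they are given in electronic energy, in the gas phase, at B3LYP-D3(BJ)/def2-SVP.

Start of the walk, on the way up. Things to look at in the four-atom chain here are the gap between C7 and O1 and the two bonds holding the dinitrogen unit in place. In the calculation, at 24% of the stretch of the path in which the bonds change the electronic energy at B3LYP-D3(BJ)/def2-SVP in the gas phase is 19.5 kcal/mol above the minimum at the reactant end of the path, with C7-O1 at 2.23 Å (bond order 0.12), C7-N9 at 1.53 Å (0.84), O1-N8 at 1.76 Å (0.69).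

Next thing to find is the top. On its location, the transition state lies at 45% of the stretch of the path in which the bonds change. By the bond changes, judged by how far the bond changes have come, the transition state is central. The climb comes out as a barrier of 29.1 kcal/mol in electronic energy above the minimum at the reactant end of the path at B3LYP-D3(BJ)/def2-SVP in the gas phase. A single-point check on the same geometries yields a barrier of 32.7 kcal/mol in electronic energy above the minimum at the reactant end of the path at ωB97M-V/def2-TZVP//B3LYP-D3(BJ)/def2-SVP in the gas phase.

Now the sequence question, taking the new bond against each breaking bond in turn. For the oxygen side, along the path O1-N8 changes before C7-O1. For the carbon side, along the path C7-O1 lags behind C7-N9. To pin this to positions on the path: O1-N8 reaches half of its change at 38% of the stretch of the path in which the bonds change, and C7-O1 reaches half of its change at 63% of that stretch. The remaining bond has its own mark: C7-N9 reaches half of its change at 47% of that stretch. As for stops on the way, the path runs in one stage.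

Last thing to check is the product end, where the methoxy oxygen is to be looked for on C7 and the dinitrogen unit is to be looked for on its own. There, at 100% of the stretch of the path in which the bonds change the electronic energy at B3LYP-D3(BJ)/def2-SVP in the gas phase is 48.0 kcal/mol below the minimum at the reactant end of the path, with C7-O1 at 1.48 Å (bond order 0.97), C7-N9 at 2.31 Å (0.03), O1-N8 at 2.30 Å (0.02).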